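Notes for later, carbene plus alkyne. Start at the reactant end of the path, where the two molecules are still the ones drawn on the left: the carbene `Cl[C]Cl` and the alkyne `C#CC(C)(C)[N+](=O)[O-]`. The whole step with its atom labels is `[Cl:7][C:5][Cl:8].CC(C)([N+](=O)[O-])[C:6]#[CH:2]>>CC(C)([N+](=O)[O-])[C:6]1=[CH:2][C@:5]1([Cl:7])[Cl:8]`. The step drawn here, read from left to right, is an addition of a singlet carbene to an alkyne (a cyclopropene forms).

Now the labels. C5 is the carbene carbon, and on the left its only bonds go to Cl7 and Cl8. C2 is the terminal alkyne carbon, the one with the hydrogen. C6 is the internal alkyne carbon. It is attached to a quaternary carbon that holds two methyl groups and the nitro group, whose nitrogen carries a formal plus charge and whose single-bonded oxygen carries a formal minus charge. That whole substituent is drawn the same on both sides of the arrow. On the right C5 is bonded to both C2 and C6, so a ring closes. Two bonds form, C5-C2 and C5-C6. C2-C6 is drawn as a triple bond on the left and as a double bond on the right. C5 keeps Cl7 and Cl8 in the drawing, and C2 keeps its hydrogen. The right-hand structure holds a three-membered ring.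

Two conventions for everything below. Unless something else is named, an energy here is an electronic energy at B3LYP-D3(BJ)/def2-SVP in the gas phase, and a barrier is counted from the complex of the two partners. By bond order is meant the Wiberg bond order in the IAO basis, by charge the IAO charge.

C5 is the atom to watch, with C2 and C6 as its two partners in the new ring. Where on the path does the transition state lie? The transition state comes at 35% of the stretch of the path in which the bonds change. At that spot, the contacts from C5 to C2 and C6 are what to read. At 35% of the stretch of the path in which the bonds change the electronic energy at B3LYP-D3(BJ)/def2-SVP in the gas phase is 4.1 kcal/mol above the complex of the two partners, with C5-C2 at 2.62 Å (bond order 0.25), C5-C6 at 2.16 Å (0.28).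

How high is the barrier at that spot? The calculation gives a 4.1 kcal/mol barrier in electronic energy above the complex of the two partners at B3LYP-D3(BJ)/def2-SVP in the gas phase. Beside it stands a 7.4 kcal/mol barrier in electronic energy above the complex of the two partners at ωB97M-V/def2-TZVP//B3LYP-D3(BJ)/def2-SVP in the gas phase.

How far have the two forming bonds come at the transition state? The two forming bonds have made 25% of their change in bond order at the transition state, on average: by that measure (under 40% early, over 60% late) it is early; where it lies on the way, in per cent of the stretch, is another measure. For the shape of the whole path, the path runs in one stage.

Next stop along the path: C5 again, with its contacts to C2 and C6. At 99% of the stretch of the path in which the bonds change the electronic energy at B3LYP-D3(BJ)/def2-SVP in the gas phase is 50.3 kcal/mol below the complex of the two partners, with C5-C2 at 1.68 Å (bond order 0.91), C5-C6 at 1.46 Å (1.01). Mind this: at 99% of that stretch the path is not yet at its end: the energy there lies 18.5 kcal/mol above the minimum at the product end of the path. The step has a reaction energy in electronic energy between the minima at the two ends of the path at B3LYP-D3(BJ)/def2-SVP in the gas phase that comes to -68.8 kcal/mol.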